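Here is the step as drawn: `O=C(CCC(=O)c1ccc(cc1)OC)N1CCC(c2scc(n2)C(N(c2c(C)c(C)c(c[c:6]2)O)C[CH:7]=[CH2:3])=O)CC1>>c1cc(OC)ccc1C(=O)CCC(N1CCC(CC1)c1nc(cs1)C(N1c2[c:6](cc(c(C)c2C)O)[CH2:3][CH:7]C1)=O)=O`. C6 is the radical carbon of the aryl ring. One of its ring neighbours bears the amide nitrogen, and the other bears only hydrogen, with the hydroxyl group on the carbon beyond that. The same nitrogen carries the allyl group: its methylene is joined to C7, and C7 is doubly bonded to C3, a terminal carbon with only hydrogens on it. Read left to right, the step is a six-membered ring closure by an aryl radical on an allyl group. As drawn, C3-C6 forms and nothing breaks. C3-C7 becomes a single bond, and in the product the radical centre is C7.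

What does the double bond look like in the reactant? The computed structure has C3-C7 of length 1.32 Å at the reactant end of the path. How close do C3 and C6 come at the saddle point, and how much has the double bond stretched there? For the new bond the computation gives C3-C6 of length 2.34 Å at the saddle point, alongside C3-C7 at 1.34 Å at the saddle point. The computed geometry on the other side has C3-C6 of length 1.51 Å at the end of the path and C3-C7 at 1.49 Å at the path's end.

How high is the barrier, and where does the step come out? The source of both energies and geometries is a neural network potential, OrbMol v2. Throughout, numbers mean gas-phase free energy (1 atm, 298 K, low modes after Grimme), counted from the path's first minimum. The climb is given by a barrier that comes to 5.9 kcal/mol. For the step as a whole the computation returns a reaction energy of -37.5 kcal/mol between the minima at either end. The path began from a single starting conformer. The potential was fitted to ωB97M-V/def2-TZVPD.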